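Start with what hangs on the atoms that are going to react. In `C[N-:2][N+:4]#[C:7]c1ccc(F)cc1` a methyl group sits on N2, the nitrogen drawn with the negative formal charge. N2 is bonded to N4, which carries the positive formal charge and a triple bond to C7, and C7 bears a para-fluorophenyl group. This partner is thus an open chain of three reacting atoms, N2, N4 and C7, with a group on each end and nothing on the middle nitrogen. The other partner, `Cl[C:8]#[CH:6]`, is a small alkyne with chlorine on C8, hydrogen on C6 and a triple bond between those two carbons.

The product as drawn is `C[n:2]1[n:4][c:7](-c2ccc(F)cc2)[cH:6][c:8]1Cl`. Walk around its ring and you pass N2, N4, C7, C6, C8 and come back to N2: a five-membered ring with two adjacent nitrogens. The chain brings three of those atoms and the alkyne brings two, so every ring atom is accounted for by the two partners. Two new bonds close that ring, C7-C6 and N2-C8. Nothing leaves: every atom of both partners is still there in the product. The methyl-bearing nitrogen ends up bonded to the chlorine-bearing carbon, and the aryl-bearing carbon ends up bonded to the hydrogen-bearing carbon. Neither C7-N4 nor C6-C8 stands as a triple bond in the drawn ring. How high is the barrier to this closure?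

No structure was relaxed in a solvent: each number there rests on single points at the gas-phase geometries and is set against the gas phase; energies are electronic, at B3LYP-D3(BJ)/def2-SVP, the barrier counted from the complex of the two partners; 0.5 kcal/mol or less counts as about the same. At this saddle point the reacting atoms form a ring of five atoms. The calculation gives this ring closure a barrier of 7.4 kcal/mol in the gas phase. Acetonitrile raises the barrier by 0.3 kcal/mol in the conductor-like model and raises it by 0.2 kcal/mol in SMD: both count as about the same as in the gas phase. Toluene raises the barrier by 0.2 kcal/mol in the conductor-like model and raises it by 0.2 kcal/mol in SMD: both count as about the same as in the gas phase. In the drawn product C6 keeps its hydrogen and C8 keeps its chlorine. Between the two solvents in the conductor-like model the barrier differs by 0.1 kcal/mol, which counts as about the same. N2 keeps its methyl group and C7 keeps its fluorophenyl group. By charge is meant the IAO charge. The labelled atoms are N2, N4 and C7 of the open chain and C6 and C8 of the alkyne; at them C7-C6 and N2-C8 form, and N4-N2, C7-N4 and C6-C8 go down in bond order. At the transition state the labelled atoms bear 0.17 e less charge, signs aside, than at the reactant end of the path. Take 100 steps computed alike whose labelled atoms bear over 0.10 e less charge, signs aside, at the transition state: acetonitrile in the conductor-like model lowers the barrier in 31 of them, leaves it about the same in 35 and raises it in 34; this step is among the 35 with about the same barrier; in SMD acetonitrile leaves this step's barrier about the same.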